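`CC(C)(C)[N+:3](=[CH2:7])[O-:8].CC(=O)O[CH:5]=[CH2:1]`

On the board we have the groups around the reacting atoms: a tert-butyl group on N3, with C7 and O8 beside it, and an acetoxy group on C5, next to the bare methylene end C1: `CC(C)(C)[N+:3](=[CH2:7])[O-:8].CC(=O)O[CH:5]=[CH2:1]>>CC(=O)O[C@H:5]1[O:8][N:3](C(C)(C)C)[CH2:7][CH2:1]1`. Partner A is `[CH2:7]=[N+:3]([O-:8])C(C)(C)C`, which bears N3, C7 and O8, and partner B is `[CH2:1]=[CH:5]OC(C)=O`, which bears C1 and C5. As drawn, from left to right, this step is a 1,3-dipolar cycloaddition of a nitrone to an alkene.

Two bonds form, C7-C1 and O8-C5. C7-N3 drops to a single bond, and so does C1-C5. The product is a five-membered ring with nitrogen and oxygen side by side. In that ring C5 holds both the acetoxy group and O8, and C7 sits between N3 and C1.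

Before any number, we can ask what one would expect from these structures. The forecaster reasoned that the filled orbital of partner B would feed the empty orbital of partner A, with its largest coefficient on C7. C7-C1 should therefore be further along than O8-C5 at the transition state, and the shorter of the two. The forecaster expected O8-C5 to stay longer because the oxygen-bearing carbon would bond less readily and the tert-butyl group would resist at the oxygen end. The forecaster also reasoned that partner B would be only a modest donor, and it guessed a barrier from that.

Now we turn to the saddle point, a structure with a single imaginary frequency of 426i cm-1. The optimised structure has lengths of 2.15 Å for C7-C1 and 2.13 Å for O8-C5 at the transition state. The forecast of 2.15 Å for C7-C1 is exactly the calculated value and counts as a hit. For the oxygen end, the forecast of 2.35 Å for O8-C5 is 0.22 Å longer than the calculated value. For scale, the finished ring has a C7-C1 distance of 1.54 Å at the product end of the path and an O8-C5 distance of 1.41 Å.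

To ask how far each bond has come, we fix our terms: charges are IAO charges and bond orders are Wiberg bond orders in the IAO basis, at B3LYP-D3(BJ)/def2-SVP. C7-C1 has made 42% of its change in bond order at the transition state, and O8-C5 has made 33% of its change in bond order. The same structure carries a synchronicity of 0.88 at the transition state. On the relative progress of the two new bonds, the blind forecast that C7-C1 would be further along than O8-C5 at the transition state has the numbers leaning in its favour: they put C7-C1 ahead, though not by enough on every measure for a firm call. The bonds already present in the two partners show C7-N3 with a bond order of 1.37 at the transition state, C1-C5 with a bond order of 1.49 and N3-O8 with a bond order of 1.22. Putting this on the path, the saddle point is early, and along the path the bonds change in one stage.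

How high is the pass, then? We need our convention for energies: what follows is electronic energy at ωB97M-V/def2-TZVP on geometries from B3LYP-D3(BJ)/def2-SVP in the gas phase, with each barrier counted from the complex of the two partners, wherever nothing else is named. The path computed for this step runs through the endo saddle point, though the exo one is lower in energy. The climb comes out as a 21.2 kcal/mol barrier above the complex of the two partners, in electronic energy at ωB97M-V/def2-TZVP//B3LYP-D3(BJ)/def2-SVP in the gas phase. The blind forecast of 16.0 kcal/mol for the barrier in electronic energy above the complex of the two partners at ωB97M-V/def2-TZVP//B3LYP-D3(BJ)/def2-SVP in the gas phase lies 5.2 kcal/mol under the calculated value.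

What does it cost to bend each partner into shape, and what comes back from their contact? The 15.1 kcal/mol of electronic energy to distort partner A, the 8.9 kcal/mol of electronic energy to distort partner B and the electronic interaction energy of -17.0 kcal/mol between them add up to the barrier of 7.0 kcal/mol in electronic energy above the separated molecules at B3LYP-D3(BJ)/def2-SVP in the gas phase.

Where does the step end? Beyond the saddle point we arrive at the ring, with a reaction energy of -29.7 kcal/mol between the minima at the two ends of the path, in electronic energy at ωB97M-V/def2-TZVP//B3LYP-D3(BJ)/def2-SVP in the gas phase.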